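`C[C@H](c1ccccc1F)[CH:1]=[O+:3][BH-:9](C)C`

The bonds in question are H9-C1 and B9-H9, where H9 is the hydrogen that starts on B9 in this drawing: `C[C@H](c1ccccc1F)[CH:1]=[O+:3][BH-:9](C)C>>C[C@H](c1ccccc1F)[CH2:1][O:3][B:9](C)C`. The step drawn here, read from left to right, is a hydride shift from boron to carbon in the Lewis adduct of a borane and a carbonyl compound.

On the left stands a single molecule with two formal charges. Its carbonyl part is an aldehyde: C1 carries one hydrogen, is drawn with a double bond to O3, and is joined to a carbon that bears a methyl group, a hydrogen and a benzene ring. That ring has a fluorine on the position next to its point of attachment. O3 carries the formal positive charge and is bonded to B9. B9 carries the formal negative charge, two methyl groups and H9.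

On the right stands a neutral molecule with no formal charges, an alkoxy dimethylborane. The new bond is H9-C1. C1 now carries two hydrogens and is a methylene group between O3 and the carbon with the methyl group and the ring. B9-H9 is lost, and B9 is left with three bonds: two to methyl carbons and one to O3. C1-O3 drops to a single bond, and O3 has two single bonds, one to C1 and one to B9.

Electronic energies in the gas phase are used throughout; one set of geometries, optimised at B3LYP-D3(BJ)/def2-SVP, serves both levels; a reaction energy is the difference between the reactant and the product, each at its lowest located minimum. At M06-2X/def2-TZVP this step's reaction energy is -49.9 kcal/mol; at ωB97M-V/def2-TZVP it is -47.8 kcal/mol: the reaction energy shifts by +2.1 kcal/mol. In this class, with 253 steps counted, the same change of level shifts the reaction energy by +2.2 kcal/mol in the median, by +1.8 kcal/mol to +2.6 kcal/mol in eight of ten; this step is among those counted and lies inside that span. As to a further step of the class, add 2.2 kcal/mol to the value at M06-2X/def2-TZVP, and the result estimates that step's reaction energy at ωB97M-V/def2-TZVP, give or take 0.4 kcal/mol, that span's farthest reach from its median; such a margin covers the move from one level to the other and says nothing of the error left at the second. For this step the rule yields -49.9 kcal/mol plus 2.2 kcal/mol, that is -47.7 kcal/mol, against -47.8 kcal/mol at ωB97M-V/def2-TZVP; the difference, 0.1 kcal/mol, is inside the margin.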